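Reactant end of the path, nothing changed yet: `CCOC(=O)[C@@H:1](C(C)C)[C:5](=O)[N:4]=[N+:7]=[N-:6]`. Reading along the chain from the left: an ethyl ester, its carbonyl carbon bonded to C1. C1 is a stereocentre with four different neighbours: that ester carbon, one hydrogen, an isopropyl group and C5. C5 carries a carbonyl oxygen and N4, and N4 starts the azide chain N4, N7, N6, with the formal plus charge on N7 and the formal minus charge on N6. So the molecule is an acyl azide, its acyl carbon C5 joined to a carbon that bears an ester and an isopropyl group. Now the whole step as drawn: `CCOC(=O)[C@@H:1](C(C)C)[C:5](=O)[N:4]=[N+:7]=[N-:6]>>CCOC(=O)[C@@H:1](C(C)C)[N:4]=[C:5]=O.[N:7]#[N:6]`. As drawn, from left to right, this step is a Curtius rearrangement.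

Left to right, then, for my own bookkeeping. One molecule goes in and two come out: `CCOC(=O)[C@H:1]([N:4]=[C:5]=O)C(C)C`, an isocyanate, and `[N:7]#[N:6]`, molecular nitrogen. One bond forms and two break. The new bond is C1-N4. C1-C5 breaks, so C1 leaves the carbon it started on and ends on nitrogen. N4-N7 breaks, so the azide chain comes apart between N4 and N7, and N7 and N6 leave as a separate molecule. Two other bonds change order while staying in place. C5-N4, drawn single in the reactant, rises to a double bond. N7-N6, drawn double in the reactant, ends as the triple bond of the nitrogen molecule.

Note what stays put. C1 keeps its hydrogen, its isopropyl group and the ester carbon through the whole step, and the ester itself is untouched. The stereo mark on C1 is the same on both sides, with N4 written in the place of C5. C5 keeps its carbonyl oxygen and ends with two neighbours, N4 and that oxygen, each joined by a double bond. N4 has C5 and N7 as neighbours on the left, C5 and C1 on the right. Both products are drawn neutral, so the formal charges of the azide chain are gone on the product side.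

A bond's progress is the share made of its change in Wiberg bond order from end to end of the path; the energies, electronic, in the gas phase, at B3LYP-D3(BJ)/def2-SVP, count from the minimum at the reactant end of the path. The step has a barrier of 34.4 kcal/mol and a reaction energy of -47.4 kcal/mol. The saddle point has C1-N4 at 2.18 Å (bond order 0.16), C1-C5 at 1.61 Å (bond order 0.75) and N4-N7 at 1.81 Å (bond order 0.47). There the three forming and breaking bonds have come 35% of their way on the mean; in its class, 165 steps computed alike, the median is 35% and eight of ten lie between 33% and 36%: this step lies at that median. These steps split at their median reaction energy, -47.7 kcal/mol: the more downhill half has its saddle points at a median of 35%, the other half at 35%: within a point of each other: in this class the two halves do not part; this step is of the less downhill half. Its class beside two others computed alike, in the order of their median reaction energies; each gives that median and the median of how far the bonds have come at the saddle points: this step's own class, 165 steps: -47.7 kcal/mol, 35%; 120 steps of the kind a propargyl Claisen-type [3,3]-sigmatropic rearrangement to an allene: -24.9 kcal/mol, 38%; 632 steps of the kind an electrocyclic ring opening of a cyclobutenone to a vinylketene: -1.5 kcal/mol, 59%. Within 2 points of the median of this step's class: there lie eight of ten or more of its steps, and so much a next step of the class has to allow for. On the same geometries the more reliable ωB97M-V/def2-TZVP gives this step a barrier of 26.5 kcal/mol and a reaction energy of -55.1 kcal/mol. At ωB97M-V/def2-TZVP the median reaction energy for this step's class would be about -56 kcal/mol in place of -47.7 kcal/mol.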